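`C[C:4]1=[CH:1][C:3](=O)[CH:7]1O`

I start with the ring in which the bonds change: C1, C3, C7 and C4. In the reactant `C[C:4]1=[CH:1][C:3](=O)[CH:7]1O` these four carbons are joined in a cycle. C4 carries a methyl group and is double-bonded to C1. C3 is the carbonyl carbon. C7 carries the hydroxyl group and sits between C3 and C4.

Now the product, `C/[C:4]([CH:1]=[C:3]=O)=[CH:7]\O`. It is an open chain. I compare bond by bond. C7-C3 breaks. That opens the cycle. C7-C4 rises to a double bond. C4-C1 drops to a single bond. C3-C1 rises to a double bond, and C3 keeps its oxygen, so C3 now holds two double bonds. One bond breaks, none forms, and three change their order. At the saddle point the reacting atoms form a ring of four atoms.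

That is the step. I commit to it and move on to the energy. I need a convention before any number: the level is B3LYP-D3(BJ)/def2-SVP in the gas phase and the energies are given in electronic energy, unless something else is named; a barrier is counted from the minimum at the reactant end of the path. The saddle point and the minima on both sides were optimised there, and every other level is a single point on those geometries.

How high is the climb out of the reactant minimum? On the geometry's own level I find a barrier in electronic energy above the minimum at the reactant end of the path at B3LYP-D3(BJ)/def2-SVP in the gas phase that comes to 21.7 kcal/mol. And where does the open chain end up? Across the step there is a reaction energy of -3.2 kcal/mol in electronic energy between the minima at the two ends of the path at B3LYP-D3(BJ)/def2-SVP in the gas phase.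

How much does each number move when the level changes? I take the levels one after another.

I begin with the sibling that lacks the added term. It yields a barrier in electronic energy above the minimum at the reactant end of the path at B3LYP/def2-SVP//B3LYP-D3(BJ)/def2-SVP in the gas phase that comes to 22.1 kcal/mol. As for the shift, set against B3LYP-D3(BJ)/def2-SVP, B3LYP/def2-SVP//B3LYP-D3(BJ)/def2-SVP moves the barrier, counted from the minimum at the reactant end of the path, by 0.3 kcal/mol, which counts as about the same, both in electronic energy in the gas phase. The two ends of the path are linked by a reaction energy of -3.0 kcal/mol in electronic energy between the minima at the two ends of the path at B3LYP/def2-SVP//B3LYP-D3(BJ)/def2-SVP in the gas phase.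

Next level. Here the calculation returns a barrier in electronic energy above the minimum at the reactant end of the path at M06-2X/def2-TZVP//B3LYP-D3(BJ)/def2-SVP in the gas phase that comes to 24.9 kcal/mol. Set against B3LYP-D3(BJ)/def2-SVP, M06-2X/def2-TZVP//B3LYP-D3(BJ)/def2-SVP raises the barrier, counted from the minimum at the reactant end of the path, by 3.2 kcal/mol, both in electronic energy in the gas phase. For the whole step I note a reaction energy of -2.5 kcal/mol in electronic energy between the minima at the two ends of the path at M06-2X/def2-TZVP//B3LYP-D3(BJ)/def2-SVP in the gas phase.

One level remains. The single points there come out with a barrier in electronic energy above the minimum at the reactant end of the path at ωB97M-V/def2-TZVP//B3LYP-D3(BJ)/def2-SVP in the gas phase that comes to 25.7 kcal/mol. For the two minima I write down a reaction energy of 0.0 kcal/mol in electronic energy between the minima at the two ends of the path at ωB97M-V/def2-TZVP//B3LYP-D3(BJ)/def2-SVP in the gas phase. And the shift: set against B3LYP-D3(BJ)/def2-SVP, ωB97M-V/def2-TZVP//B3LYP-D3(BJ)/def2-SVP raises the barrier, counted from the minimum at the reactant end of the path, by 3.9 kcal/mol, both in electronic energy in the gas phase.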